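`[H]/N=[C:6](\C)[C:5](=C)[CH:4]=[O:7]`

Four atoms make up the ring in which everything changes in this case: C6, C5, C4 and O7. In the reactant `[H]/N=[C:6](\C)[C:5](=C)[CH:4]=[O:7]` the imine carbon C6, which bears a methyl group, is bonded to C5. That atom carries a terminal methylene group and the aldehyde carbon C4, whose oxygen is O7. In the product `[H]/N=[C:6](\C)[O:7][CH:4]=[C:5]=C` the same imine carbon sits on oxygen, and the three remaining carbons form an allene. Read off the drawn structures, the rearrangement is a shift of the imidoyl carbon from carbon to oxygen across the C5-C4 link. The C6-O7 bond forms and the C6-C5 bond breaks. C5-C4 rises to a double bond, and C4-O7 drops to a single bond. The whole change is written `[H]/N=[C:6](\C)[C:5](=C)[CH:4]=[O:7]>>[H]/N=[C:6](\C)[O:7][CH:4]=[C:5]=C`.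

Three questions are open. Where along the path does the transition state lie? How do the making of one bond to C6 and the loss of the other relate to each other? How high is the climb through a ring of four atoms?

Some conventions are needed for what comes next: by bond order is meant the Wiberg bond order in the IAO basis, by charge the IAO charge. Further, the level is B3LYP-D3(BJ)/def2-SVP in the gas phase and the energies are given in electronic energy, unless something else is named; a barrier is counted from the minimum at the reactant end of the path.

The path is followed from the reactant end, with attention on the two bonds that C6 holds or acquires. In the calculation, at 1% of the stretch of the path in which the bonds change the electronic energy at B3LYP-D3(BJ)/def2-SVP in the gas phase is 21.2 kcal/mol above the minimum at the reactant end of the path, with C6-O7 at 2.24 Å (bond order 0.04), C6-C5 at 1.57 Å (0.93).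

What to look at next is the place where each of these two bonds passes its midpoint. On the forming side, C6-O7 is half changed at 55% of the stretch of the path in which the bonds change. On the breaking side, C6-C5 is half changed at 56% of that stretch. As to the overall form of the profile, the path has a single stage.

The next matter is the location of the saddle point. Here the transition state comes at 58% of the stretch of the path in which the bonds change, and judged by how far the bond changes have come, the transition state is central. The geometry of the four-atom ring at this place is worth recording in full: at 58% of the stretch of the path in which the bonds change the electronic energy at B3LYP-D3(BJ)/def2-SVP in the gas phase is 77.7 kcal/mol above the minimum at the reactant end of the path, with C6-O7 at 1.70 Å (bond order 0.54), C6-C5 at 1.96 Å (0.47).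

For the height of the climb, the geometry level yields a 77.7 kcal/mol barrier in electronic energy above the minimum at the reactant end of the path at B3LYP-D3(BJ)/def2-SVP in the gas phase. A single-point evaluation on the same geometries returns a 79.5 kcal/mol barrier in electronic energy above the minimum at the reactant end of the path at ωB97M-V/def2-TZVP//B3LYP-D3(BJ)/def2-SVP in the gas phase. Both values refer to one gas-phase path, and nothing about rates or about competing channels is shown by them.

Beyond the saddle point, the remaining thing to inspect is how C6 stands between its old and new partners near the product end of the stretch, where at 96% of the stretch of the path in which the bonds change the electronic energy at B3LYP-D3(BJ)/def2-SVP in the gas phase is 48.0 kcal/mol above the minimum at the reactant end of the path, with C6-O7 at 1.44 Å (bond order 0.89), C6-C5 at 2.31 Å (0.06).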